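The bonds to be made and broken are read from the reaction `c1ccc(CC[S@H+:4][SiH2-:3])cc1>>c1ccc(CC[S:4][SiH3:3])cc1`: Si3-H4 forms and S4-H4 breaks. As drawn, from left to right, this step is a shift of a hydrogen from sulfur to silicon in the Lewis adduct of a silylene with a single thiol molecule, the second half of the insertion into the S-H bond, computed in the gas phase. The reactant is a neutral molecule with two opposite formal charges on neighbouring atoms. Si3 bears the negative charge, and its substituents are two unnamed hydrogens and S4. S4 bears the positive charge and has three bonds: to Si3, to H4 and to a methylene carbon. That carbon belongs to a two-carbon chain, whose other end is attached to an unsubstituted six-membered benzene ring. The labelled drawing also specifies the configuration at S4, which carries three different substituents. H4 is the sole hydrogen on S4, and Si3 is bonded directly to S4, so the change involves two adjacent atoms of one molecule. In the product, Si3 bears three hydrogens, the former H4 among them, and no formal charge, while S4 bears no hydrogen and no formal charge and has two bonds, one to Si3 and one to the chain. In this class one molecule passes through the saddle point; level, geometries and harmonic frequencies: B3LYP-D3(BJ)/def2-SVP; an ideal gas, 298.15 K, 1 atm; barriers count from the reactant at its lowest located minimum. Three terms lead from the electronic barrier to the free energy of activation: zero-point energy, thermal enthalpy, and minus the temperature times the entropy, each as a change. In free energy the barrier of this step reads 15.1 kcal/mol, in electronic energy 17.9 kcal/mol: they differ by the correction, -2.8 kcal/mol. -0.1 kcal/mol is the entropy term by itself: translation and nearly all rotation of the single molecule carry through to the saddle point unchanged. Four in five of 141 counted steps of the class show a correction from -2.8 kcal/mol to -1.7 kcal/mol, median -2.2 kcal/mol; this step's correction lies at the lower end of that range. A margin of 0.6 kcal/mol around the electronic barrier less 2.2 kcal/mol took in at least four in five of these steps: keep it for a further step. Tried on this step: 17.9 kcal/mol with 2.2 kcal/mol taken off comes to 15.7 kcal/mol; the calculation gives 15.1 kcal/mol: 0.6 kcal/mol off, inside the margin.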